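Bonds first, then everything else, for this step: `[Pd:5]<-1([Br:6])(<-[P:3](c2ccccc2)(C)C)([c:4]2cc(-c3ncc4c(nc(cc4)C)n3)cc(Cl)c2)<-[CH2:1]=[CH:2]1C(=O)OC>>[Pd:5]<-12(<-[c:4]3(cc(-c4ncc5ccc(nc5n4)C)cc([cH]13)Cl)[CH2:1][C@@H:2]2C(=O)OC)([Br:6])<-[P:3](C)(C)c1ccccc1`

As drawn, C4-C1 forms, Pd5-C1 breaks, C2-C1 drops from a double to a single bond, Pd5-C2 goes from a dative to a single bond and Pd5-C4 loosens. The step is the shift of an aryl carbon from palladium to a bound alkene. An arrow shows a ligand atom that lends electrons to the metal, and neighbouring carbons with arrows are held side-on as one unit. OrbMol v2 (a neural network potential) produced both energies and geometries.

Now read the metal. The ligands of Pd5 at the start include dimethylphenylphosphine and bromide. Two other partners complete the set. The first is an aryl ring attached through C4, and that ring carries a chlorine and a pyridopyrimidine group with a methyl on its pyridine ring. The second is methyl acrylate, held side-on through C1 and C2, with the ester on C2 and a plain methylene at C1. In the end complex, C2 holds Pd5, C1 and the ester, and C1 links C2 to the aryl ring. This is one step of the cycle, from a complex treated as already formed.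

The drawing still leaves some things open. What stands across from what on Pd5, and do the ligands get reshuffled along the way? At the start C4 stands across Pd5 from Br6, at the end C2 from P3, and no rearranged form was examined. Does the alkene have to turn first? At the start the alkene already lies near the plane of the other ligands, and the cost of turning it from an upright form is not counted. Where does the aryl ring go once C4 has attached to C1? The ring that moved stays on Pd5 at the end, side-on through C4 and its neighbour.

Now the geometry, starting with the new bond. At the transition state C4-C1 measures 1.98 Å; it is 2.70 Å before the step and 1.52 Å after the step. The angle C4-Pd5-C2 is 106° before the step and 89° at the saddle. The metal contacts come next. Before the step Pd5-C4 is 2.01 Å, at the transition state 2.09 Å. Pd5-C1 is 2.35 Å before the step, 2.31 Å in the transition state and 2.71 Å after the step. Pd5-C2 runs from 2.12 Å at the transition state to 2.07 Å after the step. Then the alkene unit itself. At the transition state C2-C1 measures 1.42 Å; it is 1.35 Å before the step and 1.52 Å after the step. The phosphine and the bromide come last. Pd5-P3 is 2.28 Å before the step, 2.31 Å in the transition structure and 2.39 Å after the step. At the saddle point Pd5-Br6 is 2.48 Å; it is 2.54 Å before the step and 2.44 Å after the step.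

OrbMol v2 aims to copy ωB97M-V/def2-TZVPD, and a small network trained at this level on like steps corrected the electronic energies. Now for the energy ladder. Values are gas-phase electronic energy, measured from the first minimum. The step passes through a saddle point 10.1 kcal/mol above the start. One starting conformer stands behind the barrier. The second minimum sits 11.7 kcal/mol below the first. That end complex then sits behind a return barrier of 21.8 kcal/mol.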